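The two reactions share one reagent, `C[C:4](=[O:5])[O:6][OH:2]`, and differ in the alkene. In `[CH2:8]=[CH2:7]`, the hydrogen member, C7 and C8 carry hydrogen atoms alone. In `[CH2:8]=[CH:7]OC(=O)OC`, the methoxycarbonyloxy member, C7 carries the methoxycarbonyloxy group, bound through one of its oxygen atoms, and C8 remains a methylene end. The changed group therefore stands directly on a reacting atom, and nothing else differs.

The drawn structures also tell which bonds are involved. C7-O2 and C8-O2 form, O2-O6 breaks, and H2 moves across the reagent: O2-H2 breaks and H2-O5 forms. In the same step, C8-C7 drops to a single bond, O6-C4 rises to a double bond and C4-O5 drops to a single bond. The products `C1CO1` and `COC(=O)O[C@H]1CO1` are three-membered rings.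

Two questions are open. What does the group on C7 do to the barrier? And what does it do to each of the bonds that change at the transition state?

What follows is electronic energy at ωB97M-V/def2-TZVP on geometries from B3LYP-D3(BJ)/def2-SVP in the gas phase wherever nothing else is named, with each barrier counted from the separated molecules. In the calculation, from the hydrogen member to the methoxycarbonyloxy member the barrier in electronic energy above the separated molecules at ωB97M-V/def2-TZVP//B3LYP-D3(BJ)/def2-SVP in the gas phase goes up by 1.2 kcal/mol, from 26.4 kcal/mol to 27.6 kcal/mol.

Now the two transition states. The bond orders are of Wiberg's kind, in the IAO basis, at B3LYP-D3(BJ)/def2-SVP, and the transition state is early in both members.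

The inquiry starts at the carbon that bears the group. How far has C7-O2 come in each member? The share of its change in bond order that C7-O2 has made at the transition state of the hydrogen member, 37%, is larger than that at the transition state of the methoxycarbonyloxy member, 25%. Within each member, the same bond can be set against a neighbour: C8-O2 and C7-O2 are about equally far along at the transition state of the hydrogen member, and at the transition state of the methoxycarbonyloxy member, C7-O2 is less advanced than O2-O6.

What of C8-O2 at the other carbon, and of the breaking O2-O6? The two members are about the same in the mean share of their change in bond order that the several forming and breaking bonds have made, the share of its change in bond order that C8-O2 has made and the share of its change in bond order that O2-O6 has made, all at the transition state.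

H2 remains to be examined. How far has it moved between its two oxygen atoms? The share of its change in bond order that H2-O5 has made at the transition state of the methoxycarbonyloxy member, 11%, is smaller than that at the transition state of the hydrogen member, 20%. For the bond it leaves, the share of its change in bond order that O2-H2 has made at the transition state of the methoxycarbonyloxy member, 10%, is smaller than that at the transition state of the hydrogen member, 16%. In the substituted case, H2-O5 and O2-H2 are about equally far along at the transition state of the methoxycarbonyloxy member.

How evenly do the bonds change overall? The synchronicity at the transition state of the hydrogen member, 0.78, is larger than that at the transition state of the methoxycarbonyloxy member, 0.67.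

Where does the step end? The reaction energy in electronic energy between the separate, relaxed molecules of the two sides at ωB97M-V/def2-TZVP//B3LYP-D3(BJ)/def2-SVP in the gas phase for the hydrogen member, -47.8 kcal/mol, is higher than that for the methoxycarbonyloxy member, -50.4 kcal/mol.

The calculation holds a second pair of barriers for the reader to set beside the first: the barrier in electronic energy above the separated molecules at B3LYP-D3(BJ)/def2-SVP in the gas phase for the methoxycarbonyloxy member, 14.3 kcal/mol, is lower than that for the hydrogen member, 16.0 kcal/mol.

Does the share of C7-O2 go along with the barrier here?

In this pair the lower barrier in electronic energy above the separated molecules at ωB97M-V/def2-TZVP//B3LYP-D3(BJ)/def2-SVP in the gas phase goes with the larger share of its change in bond order that C7-O2 has made at the transition state.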